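Which bonds have to be made and which lost, and what can be said for certain before any energy is known? Start from the drawn reaction, `COC(=O)C[N+:3](=[CH2:4])[O-:1].C[CH:6]=[CH2:2]>>COC(=O)C[N:3]1[CH2:4][C@H:6](C)[CH2:2][O:1]1`. C4-C6 and O1-C2 are the two new bonds. C4-N3 drops to a single bond, and C6-C2 drops to a single bond. As drawn, from left to right, this step is a 1,3-dipolar cycloaddition of a nitrone to an alkene. Reading the product, the atoms N3, C4, C6, C2 and O1 close a ring of five atoms. The methyl group stays on C6, and the ester group stays on the methylene carbon attached to N3.

That much the structures give, and they give no energy. So the open questions are plain ones. How high is the barrier? What is the energy between the two sides? And is each number a property of the step, or of the level that produced it?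

A sceptic asks first where the structures come from. At the saddle point the reacting atoms form a ring of five atoms, in the exo shape. That saddle point and the minima on both sides were optimised at B3LYP-D3(BJ)/def2-SVP, and every other level named from now on is a single point on those structures. Unless the sentence names something else, read every energy as electronic energy at B3LYP-D3(BJ)/def2-SVP in the gas phase and every barrier as measured from the separated molecules.

What does the geometry's own level say? The calculation gives a barrier of 7.6 kcal/mol at B3LYP-D3(BJ)/def2-SVP in the gas phase, in electronic energy, above the separated molecules. For the two sides, this step has a reaction energy of -32.6 kcal/mol at B3LYP-D3(BJ)/def2-SVP in the gas phase, in electronic energy, between the separate, relaxed molecules of the two sides.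

Now one basis set after another: what does B3LYP-D3(BJ)/6-31G(d) give as a single point? The climb comes out as a barrier of 6.8 kcal/mol at B3LYP-D3(BJ)/6-31G(d)//B3LYP-D3(BJ)/def2-SVP in the gas phase, in electronic energy, above the separated molecules. The two sides stand at a reaction energy of -35.3 kcal/mol at B3LYP-D3(BJ)/6-31G(d)//B3LYP-D3(BJ)/def2-SVP in the gas phase, in electronic energy, between the separate, relaxed molecules of the two sides. How large is the shift? Going from B3LYP-D3(BJ)/def2-SVP to B3LYP-D3(BJ)/6-31G(d)//B3LYP-D3(BJ)/def2-SVP, in electronic energy in the gas phase, moves the barrier, counted from the separated molecules, by 0.8 kcal/mol: the two values count as about the same.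

One more test remains: what happens at PBE0-D3(BJ)/def2-TZVP, where functional and basis set both change? This single point yields a barrier of 10.7 kcal/mol at PBE0-D3(BJ)/def2-TZVP//B3LYP-D3(BJ)/def2-SVP in the gas phase, in electronic energy, above the separated molecules. For the two sides it yields a reaction energy of -34.5 kcal/mol at PBE0-D3(BJ)/def2-TZVP//B3LYP-D3(BJ)/def2-SVP in the gas phase, in electronic energy, between the separate, relaxed molecules of the two sides. And the shift against the geometry's own level? Going from B3LYP-D3(BJ)/def2-SVP to PBE0-D3(BJ)/def2-TZVP//B3LYP-D3(BJ)/def2-SVP, in electronic energy in the gas phase, raises the barrier, counted from the separated molecules, by 3.1 kcal/mol.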